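`CC(C)(C)c1ccc([C:4](=[O:9])[SiH3:5])cc1`

What happens to the bonds at C4, O9 and Si5 in the step `CC(C)(C)c1ccc([C:4](=[O:9])[SiH3:5])cc1>>CC(C)(C)c1ccc([C:4][O:9][SiH3:5])cc1`?

In the molecule on the left, C4 is a carbonyl carbon: it is double-bonded to O9, singly bonded to Si5 and joined to a benzene ring. O9 has C4 as its one neighbour. Si5 carries three hydrogens beside its bond to C4. A tert-butyl group stands on the ring carbon opposite the one bonded to C4.

The step drawn here, read from left to right, is a 1,2-shift of silicon from carbon to oxygen in an acylsilane.

The molecule on the right is a neutral carbene, with no hydrogen on the carbene carbon. C4 has two neighbours as drawn, the ring and O9, and O9 stands between C4 and Si5 as the oxygen of a silyloxy group. Si5 passes from C4 to O9. The new bond on the product side is Si5-O9, which gives O9 its second neighbour and gives Si5 an oxygen in the place of a carbon. The bond that is gone is Si5-C4, which leaves C4 without a third neighbour. C4-O9 drops to a single bond.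

Electronic energies in the gas phase are used throughout; only the level of the energy changes: the geometries are those of B3LYP-D3(BJ)/def2-SVP; by reaction energy is meant the difference between the reactant and the product, each at its lowest located minimum. For this step the calculation gives a reaction energy of 32.8 kcal/mol at B3LYP-D3(BJ)/def2-SVP and of 28.9 kcal/mol at B3LYP-D3(BJ)/def2-TZVP; that is a shift of -3.9 kcal/mol. Among the 105 steps counted for this class, the shift has its median at -3.7 kcal/mol; -4.2 kcal/mol to -3.3 kcal/mol holds eight of ten; this step, one of those counted, lies inside that span. For a further step in this class, take 3.7 kcal/mol off its reaction energy at B3LYP-D3(BJ)/def2-SVP to estimate the one at B3LYP-D3(BJ)/def2-TZVP, allowing 0.5 kcal/mol, as far as that span reaches from the median; the margin tells how well the one level can stand in for the other in this class, not how accurate either is. On this step: 32.8 kcal/mol less 3.7 kcal/mol gives 29.1 kcal/mol; the calculation at B3LYP-D3(BJ)/def2-TZVP has 28.9 kcal/mol, 0.2 kcal/mol away, inside the margin.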